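Notes for myself on one step, drawn with its atom labels: `CC(C)(C)[C@@H:6]([CH:3]=[CH2:8])[O:5][C:1]#[N:9]>>CC(C)(C)/[CH:6]=[CH:3]\[CH2:8][N:9]=[C:1]=[O:5]`. The bond that forms is N9-C8 and the bond that breaks is O5-C6. As drawn, from left to right, this step is a [3,3]-sigmatropic rearrangement of an allylic cyanate or thiocyanate to an isocyanate or isothiocyanate.

The reactant `[CH2:8]=[CH:3][C@@H:6]([O:5][C:1]#[N:9])C(C)(C)C` is an allylic cyanate. C6 is its stereocentre and carries four different things: a hydrogen, a tert-butyl group, O5 and C3. C3 bears one hydrogen and is double-bonded to C8, a terminal methylene end with two hydrogens. O5 is the oxygen of the cyanate group, singly bonded to C6 and to C1. C1 is triple-bonded to N9 and bears nothing beyond O5 and N9. N9 is the open end of that group. So the six atoms run as one chain, C8, C3, C6, O5, C1, N9, and the two atoms that have to bond are the two ends of the chain.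

Four further bonds change order in the same step. C1-O5 rises to a double bond and N9-C1 drops to a double bond. C6-C3 rises to a double bond and C3-C8 drops to a single bond. The tert-butyl group stays on C6 throughout, and none of its own bonds change. At the saddle point the six reacting atoms form a ring.

The product `CC(C)(C)/[CH:6]=[CH:3]\[CH2:8][N:9]=[C:1]=[O:5]` is an allylic isocyanate. New in it are the isocyanate group, attached through N9 to the methylene C8, and the alkene between C6 and C3, drawn cis, with the tert-butyl group on C6 and C8 on C3. C6 now bears the tert-butyl group and one hydrogen, and O5 is the terminal oxygen on C1.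

On geometries from B3LYP-D3(BJ)/def2-SVP throughout: electronic energies in the gas phase, with barriers from the reactant at its lowest located minimum. Between B3LYP-D3(BJ)/def2-SVP and B3LYP-D3(BJ)/def2-TZVP this step's barrier moves by -2.2 kcal/mol: from 17.6 kcal/mol to 15.4 kcal/mol. In its class, 165 steps computed alike, the same change comes to -2.1 kcal/mol in the median and to between -2.6 kcal/mol and -0.8 kcal/mol in eight of ten: this step lies inside that span. Add the class's median to a barrier at B3LYP-D3(BJ)/def2-SVP: in eight of ten or more of these steps the sum lay within 1.3 kcal/mol of the barrier at B3LYP-D3(BJ)/def2-TZVP; on a next step of the class allow for as much. For this step too the sum came within the allowance: 15.5 kcal/mol, 0.1 kcal/mol from its barrier at B3LYP-D3(BJ)/def2-TZVP.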